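Look at the two structures with me. The forecaster thought at once of a hydrogen moving between two neighbouring atoms with nobody to help it. You start from `CN(C)CC#N` and you end at `[CH2-][NH+](C)CC#N`. In the labelled form the step reads `C[N:6](CC#N)[CH3:2]>>C[NH+:6](CC#N)[CH2-:2]`. What has to happen? C2-H2 breaks, and N6-H2 forms. C2 is bonded directly to N6, so the three reacting atoms close a ring of three atoms at the transition state. In the product as drawn, N6 carries a positive formal charge and C2 a negative one.

How did the forecaster go on from there? The forecaster reasoned that the groups on the reacting atoms would give little help. It thought that the cyanomethyl group on nitrogen would make that nitrogen a poorer place for a proton. The cyano group was thought to sit too many bonds away to spread the negative charge on the carbon. The remaining methyl group, in the forecaster's view, could not take up that charge either. The forecaster concluded that the product should lie high above the reactant. From this it expected a transition state that looks like the product, with the hydrogen already closer to nitrogen than to carbon. The forecaster argued that the bent bridge of three atoms would give poor overlap, and that the barrier should therefore exceed the reaction energy. On these thoughts it guessed a barrier, a length for each of the two changing bonds, and a position of the saddle point on the path.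

Now to the calculation, and geometry comes ahead of energy. Where does the hydrogen begin? The calculation gives a C2-H2 distance of 1.10 Å at the reactant end of the path. Where is it at the saddle point? There the calculation finds N6-H2 at 1.11 Å and C2-H2 at 1.48 Å at the transition state. At the far end it gives an N6-H2 distance of 1.02 Å at the product end of the path. The saddle point carries a single imaginary frequency of 1319i cm-1, and of the stretching of the two forming and breaking bonds in the imaginary mode, C2-H2 makes up 75%.

You will want to know how the bonding itself stands. A word on definitions: bond orders are Wiberg bond orders in the IAO basis and charges are IAO charges. The calculation shows N6-H2 with a bond order of 0.58 at the transition state and C2-H2 with a bond order of 0.30. As a measure of progress, on average the two forming and breaking bonds stand at 67% of their change in bond order. As for the course of the path, along the path the bonds change in one stage. What about the charge on the carbon? The calculation starts with C2 with a charge of -0.28 e at the reactant end of the path. At the saddle point it gives C2 with a charge of -0.59 e at the transition state.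

Now you need energies, and with them a convention: the level is B3LYP-D3(BJ)/def2-SVP in the gas phase and the energies are given in electronic energy, unless something else is named; a barrier is counted from the minimum at the reactant end of the path. How high is the climb? The calculation gives a barrier of 83.6 kcal/mol in electronic energy above the minimum at the reactant end of the path at B3LYP-D3(BJ)/def2-SVP in the gas phase. And where does the path end? The calculation gives a reaction energy of 70.2 kcal/mol in electronic energy between the minima at the two ends of the path at B3LYP-D3(BJ)/def2-SVP in the gas phase. You may ask what other functionals make of the climb; on this one geometry the barrier in electronic energy above the minimum at the reactant end of the path in the gas phase comes to 83.0 kcal/mol at M06-2X/def2-TZVP, 82.3 kcal/mol at ωB97M-V/def2-TZVP and 83.6 kcal/mol at B3LYP-D3(BJ)/def2-SVP.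

Let us take the guesses one at a time. On the height of the climb, the blind forecast of 72.0 kcal/mol for the barrier in electronic energy above the minimum at the reactant end of the path at B3LYP-D3(BJ)/def2-SVP in the gas phase came out 11.6 kcal/mol too low. On the bond to nitrogen, the blind forecast of 1.28 Å for N6-H2 at the transition state came out 0.17 Å too long. On the bond to carbon, the forecast of 1.40 Å for C2-H2 came out 0.08 Å too short, which counts as a hit. On the place of the saddle point along the path, the blind forecast that the transition state would be late holds: the saddle point is late.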